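`O=C(/N=C(/NC(=O)c1ccno1)[S:7][CH3:9])c1ccno1.O=C1c2ccccc2C(=O)[N:1]1[O:4]`

Notes to self on this step. The bonds to track are H9-O4 and C9-H9, in the reaction drawn as `O=C(/N=C(/NC(=O)c1ccno1)[S:7][CH3:9])c1ccno1.O=C1c2ccccc2C(=O)[N:1]1[O:4]>>O=C(/N=C(/NC(=O)c1ccno1)[S:7][CH2:9])c1ccno1.O=C1c2ccccc2C(=O)[N:1]1[OH:4]`. H9-O4 forms and C9-H9 breaks. As drawn, the step is a hydrogen atom transfer to the phthalimide N-oxyl radical.

Now the surroundings of the reacting atoms. In the substrate, C9 carries H9 and is bonded to S7. S7 is bonded in turn to a carbon that also carries two nitrogens, and each of those nitrogens bears a carbonyl group. In the phthalimide oxyl, O4 is bonded to N1 alone, and N1 is bonded to two carbonyl carbons. C9-S7 and N1-O4 are each drawn as single bonds on both sides of the arrow, so the drawing says nothing about them.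

Questions to work through: how far have the two reacting bonds moved at the transition state? Do C9-S7 and N1-O4 differ in length between the three structures? How high is the barrier, and where does the step come out?

Yardsticks for the reacting bonds: the calculation returns C9-H9 measuring 1.09 Å at the reactant end of the path and H9-O4 measuring 0.98 Å at the path's end. Between those two pictures, the hydrogen in transfer has 1.18 Å for H9-O4 and 1.38 Å for C9-H9 at the saddle.

For the neighbour on the substrate side, the optimised structures have a C9-S7 separation of 1.81 Å at the path's reactant end, C9-S7 measuring 1.73 Å in the transition structure and C9-S7 measuring 1.69 Å at the end of the path. On the oxyl side there is N1-O4 measuring 1.25 Å in the path's first minimum, N1-O4 measuring 1.32 Å at the transition state and N1-O4 measuring 1.37 Å at the path's product end.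

Now the energies: gas-phase free energy (298 K and 1 atm, Grimme's treatment of low modes) is meant, counted from the partners' complex. Both geometries and energies were obtained with the neural network potential OrbMol v2. The potential imitates ωB97M-V with def2-TZVPD. Electronic energies were corrected by a small network taught on related steps at the potential's target DFT level. For this step the computation yields a barrier of 22.6 kcal/mol. The step closes with a reaction energy of 15.7 kcal/mol between the minima at either end, the products lying together as one complex. The barrier counts from one arrangement and conformer of the partners, and a lower one may exist. The thermal terms stem from the uncorrected potential.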